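Which bonds change in the step `C[S@@:4](=[O:5])[CH2:3][CH:1]1CCCC1>>C[S:4][OH:5].C1CC[C:1](=[CH2:3])C1`, and what reaction energy belongs to it? In the reactant `C[S@@:4](=[O:5])[CH2:3][CH:1]1CCCC1`, the oxygen O5 is bonded to S4, which also carries a methyl group and is drawn as a stereocentre; the methylene carbon C3 stands between S4 and the ring carbon C1, and C1 bears the hydrogen H1. That ring has five carbon atoms. The step drawn here, read from left to right, is a sulfoxide syn elimination. The product side holds two molecules. One is `C[S:4][OH:5]`, a sulfenic acid with the former H1 on O5 and with no stereo mark at S4. The other is `[CH2:3]=[C:1]1CCCC1`, an alkene in which C3 is a terminal methylene carbon on the ring atom C1. H1-O5 is the new bond. H1-C1 and C3-S4 break, which parts the sulfur fragment from the carbon skeleton. C1-C3 rises to a double bond, and S4-O5 drops to a single bond. The class is one in which one molecule becomes two; each reaction energy is the difference between the separate, relaxed molecules of the two sides: what the product side has, less what the reactant side has; everything here is at B3LYP-D3(BJ)/def2-SVP in the gas phase, the geometries and harmonic frequencies too. This step's reaction energy is 9.3 kcal/mol in electronic energy and 6.3 kcal/mol with zero-point energy: a correction of -3.0 kcal/mol. Every vibration keeps some energy even at absolute zero, its zero-point energy; where one molecule splits, some of its vibrations turn into translation and rotation of the two parts, which takes from the product side's zero-point energy. Leaving the class aside and counting all 8,144 computed steps in which one molecule becomes two, none larger than 24 non-hydrogen atoms, the median correction is -3.8 kcal/mol, four in five from -5.0 kcal/mol to -2.4 kcal/mol; for any such step of a class not counted here: take 3.8 kcal/mol off its electronic reaction energy; margin 1.4 kcal/mol. For the 93 steps counted in this class alone the correction has a median of -2.9 kcal/mol and spans -3.2 kcal/mol to -2.5 kcal/mol in four cases of five; this step lies inside that range. The class's rule gives a further step's reaction energy with zero-point energy as its electronic reaction energy less 2.9 kcal/mol, give or take 0.4 kcal/mol, that range's farthest reach from its median; a margin here is on the correction alone, not on the reaction energy's own accuracy. The coarser rule, worked on this step, gives 5.5 kcal/mol where the calculation has 6.3 kcal/mol: 0.8 kcal/mol apart, inside the coarser rule's margin of 1.4 kcal/mol. By the class's rule the estimate is 9.3 kcal/mol less 2.9 kcal/mol, or 6.4 kcal/mol: a gap of 0.1 kcal/mol to the computed 6.3 kcal/mol, inside that rule's margin of 0.4 kcal/mol; of the two the class's rule lands nearer. The def2-SVP basis is too small for the bonds of oxidised sulfur. With the geometries unchanged, a better level, ωB97M-V/def2-TZVP, gives this step an electronic reaction energy of +16.8 kcal/mol.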